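The question is what the barrier of this step comes to in two kinds of calculation on one set of geometries, whether the step goes with its class, and what is to be allowed for on a next step. In `N=[CH2:8].C=C(N)[C:9](C)=[CH2:2]>>[H]/N=[CH:8]/[C:9](C)(C(=C)N)[CH3:2]`, C8 of the imine carries H8, another hydrogen and a doubly bonded nitrogen with a hydrogen of its own, while C9 of the diene carries a methyl group and an aminovinyl group and is doubly bonded to C2, which bears two hydrogens. Sorted by what happens to the bonds, this step stands with steps that start from two molecules, from a public data set, recomputed alike, in which likewise a carbon-carbon bond forms, a carbon-hydrogen bond forms, a carbon-hydrogen bond breaks and a carbon-carbon double bond becomes a single bond. For the class it counts which bonds change and which of them share an atom, nothing else in the molecules; no member has more than 10 non-hydrogen atoms. One partner is methanimine, a single carbon-nitrogen double bond with hydrogens at both ends. In the other, the aminovinyl group is a carbon bearing the amino group and a methylene end of its own, joined to C9 by a single bond. H8 passes from C8 to C2: C8-H8 breaks and C2-H8 forms. In the same step C9-C8 forms, and C9-C2 drops to a single bond. At the saddle point C2, C9, C8 and H8 form a ring of four atoms. The product is new at two places: C9 bears four carbons, among them C8 and C2, the latter now a methyl carbon holding H8, and C8 is an imine carbon with one hydrogen. Gas phase, electronic energies, barriers from the separated molecules; the geometries come from B3LYP-D3(BJ)/def2-SVP. This step's barrier is 63.8 kcal/mol at M06-2X/def2-TZVP and 63.9 kcal/mol at ωB97M-V/def2-TZVP: it moves by +0.1 kcal/mol. The 86 steps of its class computed alike show -0.3 kcal/mol in the median for that change, eight of ten between -1.8 kcal/mol and +0.8 kcal/mol: this step lies inside that span. A small median move, -0.3 kcal/mol: the allowance is what to mind; the barrier at ωB97M-V/def2-TZVP of a next step computed alike is estimated by its barrier at M06-2X/def2-TZVP with the class's median added, give or take 1.5 kcal/mol: of the steps counted, eight of ten or more bear that out. Taken as it is, this step's barrier at M06-2X/def2-TZVP misses the one at ωB97M-V/def2-TZVP by 0.1 kcal/mol; the class's median added gives a sum of 63.5 kcal/mol, 0.4 kcal/mol away: within the allowance; on this step the median added makes the miss larger, not smaller. This step is itself among the 86 steps counted.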